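`c1n[cH:5][n:1][n:9][cH:4]1.COc1ccc(C[C:8]#[CH:7])cc1`

You have C4-C7 and C5-C8 to make and C4-N9 and N1-C5 to break, and you read them off this reaction: `c1n[cH:5][n:1][n:9][cH:4]1.COc1ccc(C[C:8]#[CH:7])cc1>>COc1ccc(C[c:8]2[cH:5]nc[cH:4][cH:7]2)cc1.[N:9]#[N:1]`. The step drawn here, read from left to right, is a Diels-Alder reaction of a triazine or pyridazine with an alkyne in which dinitrogen leaves in the same kinetic step. From the saddle point the path followed at this level leads down to the aromatic ring and dinitrogen and passes the bicyclic adduct's geometry without stopping at a minimum.

What is the ring partner? A triazine: six ring atoms, three of them nitrogen, with N1 and N9 bonded to each other. C4 and C5 stand opposite each other across that ring, and each carries one hydrogen. C4 has N9 on one side and an unlabelled ring carbon with its own hydrogen on the other. C5 has N1 on one side and the third ring nitrogen, unlabelled, on the other.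

And the alkyne? C7 and C8 are its two carbons, joined by the triple bond. C7 is the terminal carbon and carries one hydrogen. C8 carries a methylene group, and that methylene is bonded to a benzene ring with a methoxy group on the carbon opposite the point of attachment.

Which end meets which? The hydrogen-bearing end, C7, bonds to C4, and the methylene-bearing end, C8, bonds to C5. What leaves? N1 and N9 depart as dinitrogen, with N9-N1 as its triple bond. What is new in the remaining molecule? A pyridine ring, in which C7-C8 is now a ring bond, C8 bears the methylene group, and C4, C5 and C7 each bear one hydrogen.

Geometries from B3LYP-D3(BJ)/def2-SVP; on them electronic energies in the gas phase, barriers from the separated molecules. At B3LYP/def2-SVP this step's barrier is 27.6 kcal/mol, at B3LYP-D3(BJ)/def2-SVP 17.8 kcal/mol: a move by -9.8 kcal/mol. In its class 296 steps are computed alike, median move -10.0 kcal/mol; eight of ten are found in the span from -11.9 kcal/mol to -8.5 kcal/mol: this step lies inside that span. For a next step of this class computed alike, add the class's median to its barrier at B3LYP/def2-SVP and allow 1.9 kcal/mol either way for the barrier at B3LYP-D3(BJ)/def2-SVP: eight of ten or more of the counted steps lay inside. Taken as it is, this step's barrier at B3LYP/def2-SVP misses the one at B3LYP-D3(BJ)/def2-SVP by 9.8 kcal/mol; the class's median added gives a sum of 17.6 kcal/mol, 0.2 kcal/mol away: within the allowance. The 296 steps counted include this step.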